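`C[Si](C)(C)/[CH:8]=[CH:1]\[O:3][CH2:6]/[CH:7]=[CH:9]/C`

C8-C9 forms and O3-C6 breaks in `C[Si](C)(C)/[CH:8]=[CH:1]\[O:3][CH2:6]/[CH:7]=[CH:9]/C>>C[Si](C)(C)[C@H:8]([C@@H:9](C)[CH:7]=[CH2:6])[CH:1]=[O:3]`.

The step drawn here, read from left to right, is a Claisen-type [3,3]-sigmatropic rearrangement of an allyl vinyl or allyl aryl ether, sulfide or amine.

The reactant is an open-chain ether: O3 links the vinyl carbon C1 to the allylic methylene carbon C6. C1 is double-bonded to C8, and C8 carries the trimethylsilyl group, cis to O3 across that double bond. C6 is joined to C7, and C7 is double-bonded to C9, which carries a methyl group, trans to C6 across that double bond. The new bond joins the silyl-bearing carbon to the methyl-bearing carbon. C1-O3 rises to a double bond, C8-C1 drops to a single bond, C6-C7 rises to a double bond and C7-C9 drops to a single bond. At the saddle point the reacting atoms form a ring of six atoms, a boat. The product is an aldehyde with C1 as its carbonyl carbon. Its C8 bears the trimethylsilyl group, C1 and C9; C9 bears the methyl group and a vinyl group made of C7 and the terminal methylene C6. C8 and C9 are both stereocentres, each drawn with a defined configuration.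

The barriers told here are electronic energies, all at B3LYP-D3(BJ)/def2-SVP; every barrier is taken from the reactant at its lowest located minimum; no structure was relaxed in a solvent model: each such model acts on the gas-phase geometries as they are. The barrier of this step is 31.0 kcal/mol in the gas phase, 30.3 kcal/mol in a conductor-like polarizable continuum model of toluene: the change of medium shifts the barrier by -0.7 kcal/mol. In the class as counted, 2,229 steps, this change of medium moves the barrier by -0.6 kcal/mol in the median; -1.1 kcal/mol to -0.1 kcal/mol covers eight of ten steps; this step, itself counted, lies within that span. As for a further step of this class, the barrier in the conductor-like model of toluene is estimated as the one in the gas phase less 0.6 kcal/mol, in most cases within 0.5 kcal/mol, the farthest that the span runs from its median; what the margin covers is the shift's spread among the counted steps, not a model's error; at 0.5 kcal/mol the margin is over half of the median's 0.6 kcal/mol: the rule says which way the barrier shifts rather than how far. For the step at hand, 31.0 kcal/mol less 0.6 kcal/mol gives 30.4 kcal/mol; in the conductor-like model of toluene the calculation finds 30.3 kcal/mol, a distance of 0.1 kcal/mol, inside the margin; with nothing taken off the gap would be 0.7 kcal/mol.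

How often such an estimate holds was counted on some computed cases of the class; for further cases it may hold less often.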